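`O=[N+]([O-])/[CH:5]=[CH:2]/[CH:7]=[CH2:4].Fc1c(F)c(F)c(C[CH:8]=[O:3])c(F)c1F`

How does the group on C5 alter the barrier when a four-carbon chain and an aldehyde close a ring, and what else alters from member to member along with it?

The group that varies sits directly on C5, one of the reacting atoms: a nitro group in `[CH2:4]=[CH:7]/[CH:2]=[CH:5]/[N+](=O)[O-]`, a trifluoromethyl group in `[CH2:4]=[CH:7]/[CH:2]=[CH:5]/C(F)(F)F`, a fluoro group in `[CH2:4]=[CH:7]/[CH:2]=[CH:5]/F` and a chloro group in `[CH2:4]=[CH:7]/[CH:2]=[CH:5]/Cl`. At the opposite end of the chain, C4 is a methylene carbon in all four and bears no group. The second partner is the same throughout, `[O:3]=[CH:8]Cc1c(F)c(F)c(F)c(F)c1F`: its C8 carries one hydrogen, the doubly bonded O3 and a methylene link to the pentafluorophenyl ring. For the nitro member the reaction is drawn as `O=[N+]([O-])/[CH:5]=[CH:2]/[CH:7]=[CH2:4].Fc1c(F)c(F)c(C[CH:8]=[O:3])c(F)c1F>>O=[N+]([O-])[C@H:5]1[CH:2]=[CH:7][CH2:4][O:3][C@@H:8]1Cc1c(F)c(F)c(F)c(F)c1F`.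

In every member two bonds form, C5-C8 and C4-O3, and a ring of six atoms closes. In the drawn product, C2-C7 is the one carbon-carbon double bond of that ring, and O3 is its one ring oxygen. C5 and C8 are ring neighbours there, the varied group on the one and the pentafluorophenylmethyl group on the other. The atom that joins the varied group to C5 sorts the members as drawn. The fluoro and chloro members put a halogen directly on C5. The trifluoromethyl member puts a carbon there that bears three fluorines. The nitro member puts a nitrogen there with a formal positive charge, beside an oxygen with a formal negative charge.

From these structures alone a ranking can be attempted. The forecaster reasoned that the carbonyl group would be the electron-poor component and that the chain would be the electron-rich one. The ranking should then rest on the group on C5 alone. The forecaster reasoned that draining electron density from the chain would raise the barrier. It reasoned that C5 would suffer most, since that atom would have to attack the carbonyl carbon. The forecaster thought that the chloro group would keep the chain most nucleophilic through its lone pairs, and that this member would have the lowest barrier. The fluoro group was thought to come next, since its lone pairs should be held tightly and its inductive pull on C5 should be strong. The trifluoromethyl group should come after that, since it could donate nothing and would withdraw inductively. The forecaster judged that the nitro group would be the strongest acceptor and that its member would have the highest barrier.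

Now the energies, for which the level is ωB97M-V/def2-TZVP//B3LYP-D3(BJ)/def2-SVP in the gas phase, the energies are given in electronic energy and a barrier is counted from the separated molecules, unless something else is named. The members are compared by their exo transition states, and the endo ones are left out. The blind forecast that the barriers would rise in the order the chloro member, the fluoro member, the trifluoromethyl member and the nitro member does not hold: in rising order of the barrier in electronic energy above the separated molecules at ωB97M-V/def2-TZVP//B3LYP-D3(BJ)/def2-SVP in the gas phase: the nitro member, 24.5 kcal/mol; the trifluoromethyl member, 26.6 kcal/mol, and the chloro member, 26.7 kcal/mol, and the fluoro member, 27.3 kcal/mol, about the same. The spread of these values comes to a range of 2.8 kcal/mol between the lowest and the highest value of the barrier in electronic energy above the separated molecules at ωB97M-V/def2-TZVP//B3LYP-D3(BJ)/def2-SVP in the gas phase in the series. Beside it stands a range of 3.0 kcal/mol between the lowest and the highest value of the barrier in electronic energy above the separated molecules at B3LYP-D3(BJ)/def2-SVP in the gas phase in the series.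

The answer now needs a second quantity, to be set beside these barriers. What of the reaction energy? In rising order of the reaction energy in electronic energy between the separate, relaxed molecules of the two sides at ωB97M-V/def2-TZVP//B3LYP-D3(BJ)/def2-SVP in the gas phase: the chloro member, -29.6 kcal/mol, and the fluoro member, -29.0 kcal/mol, about the same; the nitro member, -27.9 kcal/mol, and the trifluoromethyl member, -27.7 kcal/mol, about the same.

What of the two new bonds at the saddle point? In rising order of the length of C5-C8 at the transition state: the fluoro member, 2.10 Å; the chloro member, 2.15 Å; the trifluoromethyl member, 2.21 Å, and the nitro member, 2.22 Å, about the same. For the carbon-oxygen bond, in rising order of the length of C4-O3 at the transition state: the nitro member, 1.91 Å, and the trifluoromethyl member, 1.91 Å, about the same; the chloro member, 1.96 Å; the fluoro member, 2.00 Å. The transition state is central in all four members.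

How far have those bonds come, and how evenly? Here the charges are IAO charges and the bond orders are of Wiberg's kind, in the IAO basis, at B3LYP-D3(BJ)/def2-SVP. On average the two forming bonds stand at 41% of their change in bond order at the transition state of the nitro member, and on average the two forming bonds stand at 43% of their change in bond order at the transition state of the trifluoromethyl member. On average the two forming bonds stand at 41% of their change in bond order at the transition state of the fluoro member, and on average the two forming bonds stand at 41% of their change in bond order at the transition state of the chloro member. Two members can be described bond by bond: at the transition state of the trifluoromethyl member, C4-O3 and C5-C8 are about equally far along, and C5-C8 and C4-O3 are about equally far along at the transition state of the chloro member. The calculation assigns a synchronicity of 0.90 at the transition state of the nitro member and a synchronicity of 0.95 at the transition state of the trifluoromethyl member. The same measure comes to a synchronicity of 0.94 at the transition state of the fluoro member and a synchronicity of 0.99 at the transition state of the chloro member.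

What charge does the atom bearing the varied group carry? In rising order of the charge on C5 at the transition state: the trifluoromethyl member, -0.25 e; the chloro member, -0.18 e; the nitro member, -0.15 e; the fluoro member, 0.12 e.

And the oxygen of the aldehyde? The optimised structures carry -0.38 e on O3 at the transition state of the nitro member and -0.39 e on O3 at the transition state of the trifluoromethyl member, then -0.41 e on O3 at the transition state of the chloro member and -0.42 e on O3 at the transition state of the fluoro member.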